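How high is the barrier of this step? I turn to the drawing.

`[CuH:4]<-1(<-[C:3]2N(C=CN2c2c(cccc2C)C)c2c(C)cccc2C)<-[CH2:2]=[CH:5]1Cn1c([nH]c(cc1=O)Nc1cc(CC)c(cc1)C)=O>>[Cu:4](<-[C:3]1N(c2c(cccc2C)C)C=CN1c1c(cccc1C)C)[C@H:5]([CH3:2])Cn1c(=O)[nH]c(Nc2cc(c(C)cc2)CC)cc1=O`

I start at the metal. In the starting complex Cu4 holds a dixylyl imidazolylidene carbene. C3 is the carbon that lends electrons to the metal, and it sits in a five-membered ring between two nitrogens. Cu4 also carries H4, and it holds the alkene C2-C5 side-on. C2 is the terminal carbon of that alkene. C5 bears a methylene group tied to a nitrogen of a six-membered ring, and that ring carries two carbonyl groups and an arylamino group. In the drawn end, C2 has become a methyl group, and C5 stays on copper as a new stereocentre. As drawn, the step is an insertion of an alkene into a copper-hydrogen bond that leaves copper on the inner carbon. As the drawing has it, C2-H4 forms while Cu4-H4 and Cu4-C2 break. The energies and structures come from OrbMol v2 (a neural network potential); OrbMol v2 was fitted to ωB97M-V/def2-TZVPD, and a small network taught at this level on similar steps corrected both geometries and energies.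

What does the drawing leave open? What set the direction of addition? The drawing set the direction of addition, the calculation did not find it, and the direction with Cu4 on C2 is not told here. Was any other reactive group tried? No other reactive group of the molecule was tried. Which spin state applies? All three points were treated as singlets. Where does the step begin? This is one step of the cycle, from a complex taken as already formed.

Now I take the shape, starting with the hydrogen on the metal. In the reactant form Cu4-H4 is 1.57 Å, at the saddle point 1.61 Å. C2-H4 is 1.55 Å at the saddle point. Then I check the alkene carbons. In the reactant form C5-C2 is 1.38 Å, at the transition state 1.45 Å. Cu4-C2 is 2.02 Å both in the reactant form and at the transition state. The carbene stays on the metal. Cu4-C3 is 1.91 Å at the transition state. No bond lengths are quoted for the end, as too few were checked.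

Now I turn to the energies. Barriers count from the starting minimum, in gas-phase electronic energy. My answer is an activation barrier of 16.6 kcal/mol. A single initial conformer stands behind the barrier. The step ends 14.8 kcal/mol below its start. I also note a return barrier of 31.4 kcal/mol. Electronic energies include no zero-point energy, while a hydrogen moves in this step.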